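`C[CH3:9].[H]/N=[C:3](/C)[N:8](N)N`

Start with the ring of four atoms at the saddle point, the ring in which all the changing bonds of this step lie: C3, N8, H9 and C9. The reaction as drawn is `C[CH3:9].[H]/N=[C:3](/C)[N:8](N)N>>[H]/N=[C:3](/C)[CH2:9]C.N[NH:8]N`. Sorted by what happens to the bonds, this step stands with steps that start from two molecules, from a public data set, recomputed at one level, in which likewise a carbon-carbon bond forms, a hydrogen-nitrogen bond forms, a carbon-hydrogen bond breaks and a carbon-nitrogen bond breaks. Membership goes by the changing bonds and by which of them share an atom, not by what else the molecules bear; the largest member has 10 non-hydrogen atoms.

What are the two molecules? On the left you have ethane, `C[CH3:9]`, and C9 is one of its two carbons, bearing H9 among its hydrogens and joined to a methyl group. The partner, `[H]/N=[C:3](/C)[N:8](N)N`, is built around C3. What does C3 carry? It has a methyl group, a double bond to a nitrogen that bears one hydrogen, and a single bond to N8. And N8? Besides C3, it carries two amino groups, and it bears no hydrogen as drawn.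

Which bonds change? Two bonds break: C9-H9 breaks in ethane, and N8-C3 breaks in the partner. Two bonds form: C3-C9 forms between the two molecules, and N8-H9 forms as well. What is new on the right? C3 now bears an ethyl group, in `[H]/N=[C:3](/C)[CH2:9]C`, and N8 now bears the former H9 beside its two amino groups, in `NNN`.

In this class two molecules meet at the saddle point; level, geometries and harmonic frequencies: B3LYP-D3(BJ)/def2-SVP, gas phase; both barriers count from the separated molecules. The energy that vibrations keep at absolute zero, the zero-point energy, differs between starting point and saddle point: that difference is added to the electronic barrier. This step's barrier is 79.8 kcal/mol in electronic energy and 78.1 kcal/mol with zero-point energy: a correction of -1.7 kcal/mol. In the 130 steps counted for this class the median correction is -1.6 kcal/mol, four in five from -2.6 kcal/mol to -0.4 kcal/mol; this step's correction lies inside that range. The rule to carry over: electronic barrier less 1.6 kcal/mol gives the barrier with zero-point energy, within 1.2 kcal/mol for at least four in five counted steps. The rule's answer for this step is 78.2 kcal/mol, the calculated barrier 78.1 kcal/mol; they part by 0.1 kcal/mol: inside the margin.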